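A: Read the groups off `c1ccc(O[C:3](=[CH:7]/[CH:11]=[CH2:4])/[CH:10]=[CH:2]\[CH3:6])cc1>>c1ccc(O[C:3](/[CH:7]=[CH:11]\[CH3:4])=[CH:10]/[CH:2]=[CH2:6])cc1`. On the left, C6 is a methyl end on C2 and C4 is a methylene end on C11, and the phenoxy group stands on C3, in the middle of the chain.

B: And the atoms that change their bonds?

A: H6 leaves C6 and lands on C4, so H6-C4 forms and H6-C6 breaks. Along the chain, C6-C2, C10-C3 and C7-C11 each rise to a double bond, while C2-C10, C3-C7 and C11-C4 each drop to a single bond.

A: The step drawn here, read from left to right, is a [1,7]-sigmatropic hydrogen shift.

B: What would one expect from the drawing alone?

A: The forecaster pictured one helical transition state, with H6 bridging the two ends of the chain. The forecaster reasoned that the reactant already carries the cis arrangement that the helix needs. The phenoxy group on C3 should donate into the pi system and ease the barrier a little.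

B: And the two sides?

A: The forecaster concluded that the product repeats the connectivity and the cis arrangement of the reactant. The new methyl would be C4 and the new vinyl end would be C6. The exchange should therefore cost no energy.

B: Then how high is the saddle point, and counted how?

A: Barriers are counted from the reactant at its lowest located minimum; unless something else is named they are given in electronic energy, in the gas phase, at ωB97M-V/def2-TZVP//B3LYP-D3(BJ)/def2-SVP. The calculation finds a barrier in electronic energy above the reactant at its lowest located minimum at ωB97M-V/def2-TZVP//B3LYP-D3(BJ)/def2-SVP in the gas phase that comes to 25.9 kcal/mol. On the height of the saddle point, the blind forecast of 24.0 kcal/mol for the barrier in electronic energy above the reactant at its lowest located minimum at ωB97M-V/def2-TZVP//B3LYP-D3(BJ)/def2-SVP in the gas phase came out 1.9 kcal/mol too low, which counts as a hit.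

B: What comes next beyond the bare electronic energy?

A: Zero-point energy, the vibrational energy that a molecule keeps even in its lowest state. With it the count stands at a barrier in electronic energy with zero-point energy above the reactant at its lowest located minimum at ωB97M-V/def2-TZVP//B3LYP-D3(BJ)/def2-SVP in the gas phase that comes to 23.6 kcal/mol. Going from electronic energy to electronic energy with zero-point energy at B3LYP-D3(BJ)/def2-SVP in the gas phase lowers the barrier, counted from the reactant at its lowest located minimum, by 2.3 kcal/mol.

B: Enthalpy?

A: That kind of energy yields a barrier in enthalpy above the reactant at its lowest located minimum at ωB97M-V/def2-TZVP//B3LYP-D3(BJ)/def2-SVP in the gas phase that comes to 22.4 kcal/mol.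

B: And free energy?

A: The harmonic treatment yields a barrier in free energy (harmonic, 1 atm) above the reactant at its lowest located minimum at ωB97M-V/def2-TZVP//B3LYP-D3(BJ)/def2-SVP in the gas phase that comes to 26.5 kcal/mol. Grimme's handling of the low modes yields a barrier in free energy (low modes after Grimme, 1 atm) above the reactant at its lowest located minimum at ωB97M-V/def2-TZVP//B3LYP-D3(BJ)/def2-SVP in the gas phase that comes to 25.5 kcal/mol. The other standard state comes with a barrier in free energy (harmonic, 1 M) above the reactant at its lowest located minimum at ωB97M-V/def2-TZVP//B3LYP-D3(BJ)/def2-SVP in the gas phase that comes to 26.5 kcal/mol. Its partner with the Grimme treatment is a barrier in free energy (low modes after Grimme, 1 M) above the reactant at its lowest located minimum at ωB97M-V/def2-TZVP//B3LYP-D3(BJ)/def2-SVP in the gas phase that comes to 25.5 kcal/mol.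

B: Can the count start anywhere else?

A: The minimum at the reactant end of the path is a starting point of its own. From there the calculation has a barrier in electronic energy above the minimum at the reactant end of the path at ωB97M-V/def2-TZVP//B3LYP-D3(BJ)/def2-SVP in the gas phase that comes to 23.6 kcal/mol.

B: Where does the step lead?

A: The path ends with a 1.0 kcal/mol reaction energy in electronic energy between the minima at the two ends of the path at ωB97M-V/def2-TZVP//B3LYP-D3(BJ)/def2-SVP in the gas phase. The geometry level has a 1.1 kcal/mol reaction energy in electronic energy between the minima at the two ends of the path at B3LYP-D3(BJ)/def2-SVP in the gas phase. The relaxed molecules show a 0.0 kcal/mol reaction energy in electronic energy between the separate, relaxed molecules of the two sides at ωB97M-V/def2-TZVP//B3LYP-D3(BJ)/def2-SVP in the gas phase. The blind forecast of 0.0 kcal/mol for the reaction energy in electronic energy between the separate, relaxed molecules of the two sides at ωB97M-V/def2-TZVP//B3LYP-D3(BJ)/def2-SVP in the gas phase came out exactly right, which counts as a hit.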